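What is the barrier of the step `C[C:7]([CH:1]=[CH2:8])=[CH2:9].C/[N:6]=[CH:3]/C1OCCO1>>C[C:7]1=[CH:1][CH2:8][N:6](C)[C@H:3](C2OCCO2)[CH2:9]1`? The diene carries a methyl group on the internal carbon C7, and C8 and C9 are its two methylene ends. The imine has a methyl group on N6 and a dioxolane ring on C3. As drawn, from left to right, this step is a hetero-Diels-Alder reaction of a diene with a heterodienophile. Two bonds form, C9-C3 and C8-N6.

The forecaster reasoned that this neutral imine would be a poor acceptor. The barrier should then stand somewhat above that of an unactivated all-carbon case. The forecaster reasoned that three pi bonds would be exchanged for two sigma bonds and one new ring double bond. The reaction should be clearly downhill but moderated.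

Now to the calculation: unless something else is named, an energy here is an electronic energy at ωB97M-V/def2-TZVP on geometries from B3LYP-D3(BJ)/def2-SVP in the gas phase and a barrier is counted from the separated molecules. The saddle point stands at a barrier of 22.1 kcal/mol in electronic energy above the separated molecules at ωB97M-V/def2-TZVP//B3LYP-D3(BJ)/def2-SVP in the gas phase. The blind forecast of 28.0 kcal/mol for the barrier in electronic energy above the separated molecules at ωB97M-V/def2-TZVP//B3LYP-D3(BJ)/def2-SVP in the gas phase lies 5.9 kcal/mol over the calculated value.

The first question is the kind of energy. With zero-point energy the calculation reaches a barrier of 24.3 kcal/mol in electronic energy with zero-point energy above the separated molecules at ωB97M-V/def2-TZVP//B3LYP-D3(BJ)/def2-SVP in the gas phase. Enthalpy comes next, with a barrier of 23.4 kcal/mol in enthalpy above the separated molecules at ωB97M-V/def2-TZVP//B3LYP-D3(BJ)/def2-SVP in the gas phase. The next kind is free energy, where the harmonic treatment yields a barrier of 38.3 kcal/mol in free energy (harmonic, 1 atm) above the separated molecules at ωB97M-V/def2-TZVP//B3LYP-D3(BJ)/def2-SVP in the gas phase. The standard state is a further choice of this kind. The harmonic treatment then stands at a barrier of 36.4 kcal/mol in free energy (harmonic, 1 M) above the separated molecules at ωB97M-V/def2-TZVP//B3LYP-D3(BJ)/def2-SVP in the gas phase. The treatment of low modes after Grimme gives each vibration an entropy between that of a harmonic oscillator and that of a free rotor, closer to the rotor the softer the vibration, while zero-point energy and enthalpy stay harmonic. That treatment yields a barrier of 36.6 kcal/mol in free energy (low modes after Grimme, 1 M) above the separated molecules at ωB97M-V/def2-TZVP//B3LYP-D3(BJ)/def2-SVP in the gas phase.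

The second question is the level of theory. With the saddle point and the minima on both sides kept as optimised at B3LYP-D3(BJ)/def2-SVP, the barrier in electronic energy above the separated molecules in the gas phase comes to 14.0 kcal/mol at B3LYP-D3(BJ)/def2-SVP, 14.3 kcal/mol at B3LYP-D3(BJ)/6-31G(d), 16.1 kcal/mol at M06-2X/6-31G(d), 17.5 kcal/mol at PBE0-D3(BJ)/def2-TZVP and 22.1 kcal/mol at ωB97M-V/def2-TZVP.

The third question is the solvent. Going from the gas phase to the SMD (solvation model based on density) continuum model of toluene at B3LYP-D3(BJ)/def2-SVP, in electronic energy, raises the barrier, counted from the separated molecules, by 1.1 kcal/mol, and going from the gas phase to the SMD (solvation model based on density) continuum model of acetonitrile at B3LYP-D3(BJ)/def2-SVP, in electronic energy, raises the barrier, counted from the separated molecules, by 2.2 kcal/mol.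

The path ends with a -31.5 kcal/mol reaction energy in electronic energy between the minima at the two ends of the path at ωB97M-V/def2-TZVP//B3LYP-D3(BJ)/def2-SVP in the gas phase. The two sides show a -35.6 kcal/mol reaction energy in electronic energy between the separate, relaxed molecules of the two sides at ωB97M-V/def2-TZVP//B3LYP-D3(BJ)/def2-SVP in the gas phase. The blind forecast of -27.0 kcal/mol for the reaction energy in electronic energy between the separate, relaxed molecules of the two sides at ωB97M-V/def2-TZVP//B3LYP-D3(BJ)/def2-SVP in the gas phase lies 8.6 kcal/mol over the calculated value.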